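Groups at the reacting atoms, straight off the drawing: `CC/[CH:7]=[S+:3]/[O-:1].COC(=O)[C:5]#[C:9]C(F)(F)F>>CC[C@H:7]1[S:3][O:1][C:9](C(F)(F)F)=[C:5]1C(=O)OC`. The step drawn here, read from left to right, is a 1,3-dipolar cycloaddition of a sulfine (a thiocarbonyl oxide) to an alkyne.

In `CC/[CH:7]=[S+:3]/[O-:1]` the three reacting atoms run C7, S3, O1. C7 carries an ethyl group and one hydrogen and is double-bonded to S3. S3 has a formal plus charge and bears nothing beyond C7 and O1, and O1 is a terminal oxygen with a formal minus charge. In `COC(=O)[C:5]#[C:9]C(F)(F)F` the reacting atoms are the two alkyne carbons, C5 and C9, joined by a triple bond. C5 carries the methyl ester group through its carbonyl carbon, and C9 carries the trifluoromethyl group. Neither alkyne carbon has a hydrogen, and the two ends of the alkyne differ, so the labels matter: C5 pairs with C7, and C9 pairs with O1.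

Two bonds form, C7-C5 and O1-C9, one at each end of the unit C7, S3, O1. C7-S3 drops to a single bond and C5-C9 drops to a double bond. S3-O1 is drawn single on both sides of the arrow. What is new in the product is a ring of five atoms, with S3 and O1 free of formal charge and the ring double bond carrying the ester group on C5 and the trifluoromethyl group on C9. C7 is now a stereocentre, with hydrogen, ethyl, S3 and C5 around it.

Barriers from the complex of the two partners, in electronic energy, in the gas phase, on geometries optimised at B3LYP-D3(BJ)/def2-SVP. From the separated molecules this step's barrier at B3LYP-D3(BJ)/def2-SVP reads 1.4 kcal/mol; they first bind to a complex 9.2 kcal/mol below them, and from that complex the barriers here are counted. Keep basis-set superposition in mind: with a double-zeta basis, partners that sit close use each other's basis functions, so the complex and the saddle point both come out a few kcal/mol too low relative to the separated molecules. At B3LYP-D3(BJ)/def2-SVP this step's barrier is 10.6 kcal/mol, at ωB97M-V/def2-TZVP 17.5 kcal/mol: a move by +6.9 kcal/mol. In its class, 613 steps computed alike, the same change comes to +7.2 kcal/mol in the median and to between +6.3 kcal/mol and +8.2 kcal/mol in eight of ten: this step lies inside that span. A next step of this class computed alike: its barrier at B3LYP-D3(BJ)/def2-SVP plus the class's median, give or take 1.0 kcal/mol, is what to expect at ωB97M-V/def2-TZVP: it held in eight of ten or more of these steps. On this step itself 10.6 kcal/mol with the median added gives 17.8 kcal/mol, 0.3 kcal/mol from the 17.5 kcal/mol at ωB97M-V/def2-TZVP: within that allowance; without the median added the miss is 6.9 kcal/mol; this step is itself among the 613 steps counted.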